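The first partner, `CC(C)/[CH:5]=[S+:3]/[O-:1]`, is a chain of three heavy atoms. C5 carries an isopropyl group and one hydrogen and is doubly bonded to S3. S3 bears a formal positive charge, and O1, bonded to S3, bears a formal negative charge. The second partner, `Fc1ccc([C:7]#[CH:4])cc1`, is a terminal alkyne: C7 carries a fluorophenyl ring and C4 carries a hydrogen. The two ends of the chain must each bond to one alkyne carbon, and the alkyne has two different carbons, so two pairings are open.

On the substituted carbon at carbon path, `CC(C)/[CH:5]=[S+:3]/[O-:1].Fc1ccc([C:7]#[CH:4])cc1>>CC(C)[C@@H:5]1[S:3][O:1][CH:4]=[C:7]1c1ccc(F)cc1`, C5-C7 and O1-C4 form. On the substituted carbon at oxygen path, `CC(C)/[CH:5]=[S+:3]/[O-:1].Fc1ccc([C:7]#[CH:4])cc1>>CC(C)[C@H:5]1[S:3][O:1][C:7](c2ccc(F)cc2)=[CH:4]1`, C5-C4 and O1-C7 form. On both paths C5-S3 drops to a single bond, and the alkyne triple bond ends as a double bond. Either product is a five-membered ring of sulfur, oxygen and three carbons. The two rings differ in the position of the aryl ring: it stands on the carbon joined to C5 in the first and on the carbon joined to O1 in the second. At the transition state of each path the reacting atoms form a ring of five atoms.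

The forecaster reasoned that O1 would be the nucleophilic end of the dipole and C5 the electrophilic end. It reasoned that attack by C4 would leave positive character on C7 next to the fluorophenyl ring, and that this would make C4 the nucleophilic alkyne carbon. The natural pairing would then be C5 with C4 and O1 with C7. The forecaster argued that bonding C5 to C7 would bring the isopropyl group close to the aryl ring, and that bonding C5 to C4 would keep the two groups apart. The forecaster expected that the substituted carbon at oxygen path would have the lower barrier.

Unless something else is named, an energy here is an electronic energy at ωB97M-V/def2-TZVP on geometries from B3LYP-D3(BJ)/def2-SVP in the gas phase, and a barrier is counted from the separated molecules. The blind forecast that the substituted carbon at oxygen path would have the lower barrier does not hold: the barrier in electronic energy above the separated molecules at ωB97M-V/def2-TZVP//B3LYP-D3(BJ)/def2-SVP in the gas phase on the substituted carbon at carbon path, 21.7 kcal/mol, and that on the substituted carbon at oxygen path, 21.2 kcal/mol, are about the same. Side by side, the barrier in electronic energy above the separated molecules at ωB97M-V/def2-TZVP//B3LYP-D3(BJ)/def2-SVP in the gas phase of the substituted carbon at oxygen path and that of the substituted carbon at carbon path lie 0.5 kcal/mol apart, which counts as about the same. For the ranking of the two paths, the substituted carbon at oxygen path and the substituted carbon at carbon path lie too close to name a winner.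

How far have the two transition states come, and where does the charge sit? Charges are IAO charges and bond orders are Wiberg bond orders in the IAO basis, at B3LYP-D3(BJ)/def2-SVP. Along the reaction coordinate, the transition state is early in both paths. The two paths are about the same in the mean share of their change in bond order that the two forming bonds have made and the charge on C5, all at the transition state.

The balance between the two forming bonds is the next question. On this point, the synchronicity at the transition state of the substituted carbon at oxygen path, 0.55, is smaller than that at the transition state of the substituted carbon at carbon path, 0.88. For the two bonds of the substituted carbon at oxygen path, C5-C4 is further along than O1-C7 at the transition state of the substituted carbon at oxygen path.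

The terminal oxygen also tells the two structures apart, and the charge on O1 at the transition state of the substituted carbon at carbon path, -0.66 e, is more positive than that at the transition state of the substituted carbon at oxygen path, -0.77 e. The alkyne carbons come next. The substituted carbon at carbon path has a charge of -0.10 e on C7 at the transition state of the substituted carbon at carbon path and a charge of -0.10 e on C4. The substituted carbon at oxygen path has a charge of -0.23 e on C4 at the transition state of the substituted carbon at oxygen path and a charge of 0.03 e on C7.

Beyond the transition states lie the two ring products, `CC(C)[C@@H]1SOC=C1c1ccc(F)cc1` and `CC(C)[C@@H]1C=C(c2ccc(F)cc2)OS1`. The reaction energy in electronic energy between the separate, relaxed molecules of the two sides at ωB97M-V/def2-TZVP//B3LYP-D3(BJ)/def2-SVP in the gas phase on the substituted carbon at oxygen path, -54.2 kcal/mol, is lower than that on the substituted carbon at carbon path, -52.1 kcal/mol. The method that supplied the geometries offers a second look at the two barriers: the barrier in electronic energy above the separated molecules at B3LYP-D3(BJ)/def2-SVP in the gas phase on the substituted carbon at carbon path, 10.3 kcal/mol, and that on the substituted carbon at oxygen path, 9.3 kcal/mol, are about the same.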